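`C[N:2]=[N+:8]=[N-:5].NC(=O)[CH:4]=[CH2:3]>>C[N:2]1[N:8]=[N:5][C@H:4](C(N)=O)[CH2:3]1`

`Clc1ccccc1[N:2]=[N+:8]=[N-:5].NC(=O)[CH:4]=[CH2:3]>>NC(=O)[C@@H:4]1[N:5]=[N:8][N:2](c2ccccc2Cl)[CH2:3]1`

Each of the two reactions drawn here, read from left to right, is a 1,3-dipolar cycloaddition of an azide to an alkene.

What stays the same in the methyl member and the 2-chlorophenyl member is the alkene, acrylamide: a primary amide on a vinyl group. C4 is the alkene carbon that carries the amide carbonyl, and C3 is the methylene end. The azide chain is also the same in both: N2 carries the substituent, N8 is the middle nitrogen with the formal plus charge, and N5 is the terminal nitrogen with the formal minus charge.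

Two new bonds form in both reactions, N2-C3 and N5-C4. The substituted azide nitrogen ends up on the methylene carbon, and the terminal nitrogen ends up on the carbon that bears the amide. No bond breaks as drawn. N2-N8 drops to a single bond, and C3-C4 drops to a single bond. N8-N5 is drawn double in the azide and double in the product.

The one change is the group on N2. In the methyl member it is a methyl group. In the 2-chlorophenyl member it is a benzene ring joined through one ring carbon, with chlorine on the neighbouring ring carbon. In both members the group sits directly on N2, an atom that gains a bond. Each product is a triazoline: a five-membered ring of N2, N8, N5, C4 and C3, with the amide on C4 and the member's group on N2.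

The zero of both barriers is the separated molecules; two barriers that lie 1.0 kcal/mol or less apart count as too close to call; one set of geometries, from B3LYP-D3(BJ)/def2-SVP, serves both levels; the kind of energy and the medium stay the same throughout: electronic energy, in the gas phase.

For the methyl member the barrier at B3LYP/def2-SVP is 15.2 kcal/mol, for the 2-chlorophenyl member it is 17.0 kcal/mol, a gap of 1.8 kcal/mol with the methyl member as the lower.

At B3LYP-D3(BJ)/def2-SVP the calculation gives 9.0 kcal/mol for the methyl member and 9.3 kcal/mol for the 2-chlorophenyl member: the two lie 0.3 kcal/mol apart, too close to call.

The barriers move by -6.2 kcal/mol for the methyl member and by -7.7 kcal/mol for the 2-chlorophenyl member between B3LYP/def2-SVP and B3LYP-D3(BJ)/def2-SVP; with its sign, as the 2-chlorophenyl member's barrier less the methyl member's, the gap reads +1.8 kcal/mol and then +0.3 kcal/mol: a move of 1.5 kcal/mol.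

Taking the counted pairs of the class together, 490 pairs of 505 reactions, a single barrier moves by a median of 7.5 kcal/mol, the gap of a pair by a median of 0.6 kcal/mol, signs left aside; eight of ten gaps keep within 1.3 kcal/mol; of the 267 pairs whose gap is called at B3LYP/def2-SVP, the order is kept at B3LYP-D3(BJ)/def2-SVP by 218, turned round by 1 and too close to call for 48; this pair is one of those counted.

Turning to a further pair of the class, the gap at B3LYP/def2-SVP carries over to B3LYP-D3(BJ)/def2-SVP as it is, within 1.3 kcal/mol in eight cases of ten; against a gap's 0.6 kcal/mol, a barrier's own median move is 7.5 kcal/mol: twice as much or more; these numbers are on the change of level alone, not on how true either level is.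

Worked on this pair: a move of 1.5 kcal/mol, beyond the 1.3 kcal/mol that eight of ten keep; the pair's order, called at B3LYP/def2-SVP, comes too close to call at B3LYP-D3(BJ)/def2-SVP.

How often such an estimate holds was counted on some computed cases of the class; for further cases it may hold less often.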